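I start from the drawing and nothing else: `CN(C)C(=O)[CH:9]=[N+:2]=[N-:7].C[C:6]#[C:4]Br>>CN(C)C(=O)[C@H:9]1[N:2]=[N:7][C:6](C)=[C:4]1Br`.

At the first look the forecaster thought that C9 would be the nucleophilic end of the diazo unit and that N7 would be the electrophilic end. I hold on to that thought and go back to the drawing.

As drawn, from left to right, this step is a 1,3-dipolar cycloaddition of a diazo compound to an alkyne.

Partner A is `CN(C)C(=O)[CH:9]=[N+:2]=[N-:7]`, which bears N2, N7 and C9, and partner B is `C[C:6]#[C:4]Br`, which bears C4 and C6.

I read the atoms off one by one. C9 carries one hydrogen and the dimethylamide group. C9 is joined to N2, and N2 is joined to N7. C4 carries the bromine. C6 carries the methyl group. C4 and C6 share the triple bond. Two bonds must form: C9-C4 and N7-C6. No bond breaks as drawn. C9-N2 drops to a single bond, and C4-C6 drops to a double bond. A ring of five atoms closes, made of C9, N2, N7, C6 and C4.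

Now I follow the forecast to its end, before I look at a single energy.

The barrier comes up next. The forecaster reasoned that the dimethylamide group would draw density away from C9 through conjugation. That should make C9 a less eager nucleophile than the carbon of an unsubstituted diazo compound. The forecaster argued that the bromine would pull density from the alkyne and that C4 would accept the nucleophilic carbon. It supposed that the methyl on C6 would donate into that end and so make C6 the better partner for N7, but that premise is probably mistaken, since a methyl group normally pushes π density towards the far carbon, here C4. On that premise the forecaster judged that these two effects would reinforce each other. It assumed too that the amide would be a weaker acceptor than an ester and that the alkyne would be only modestly activated. From all this it reasoned its way to one figure for the barrier.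

Then the geometry of the saddle point. The forecaster expected C9-C4 to be the shorter forming bond and N7-C6 the longer one. It gave each of them a figure of its own. It pictured both distances as still far from their final ring values and the alkyne as only slightly bent. The forecaster concluded that the transition state would be early on a strongly exothermic path.

Now I open the calculation. Energies are given in electronic energy at ωB97M-V/def2-TZVP//B3LYP-D3(BJ)/def2-SVP in the gas phase, unless something else is named, and a barrier is counted from the separated molecules.

I want to know how the two ends of the step compare. The calculation has a reaction energy of -54.5 kcal/mol in electronic energy between the separate, relaxed molecules of the two sides at ωB97M-V/def2-TZVP//B3LYP-D3(BJ)/def2-SVP in the gas phase.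

Next I place the frontier orbitals. On one side stand the HOMO of partner A at -6.4 eV at B3LYP-D3(BJ)/def2-SVP and the LUMO of partner A at -1.7 eV at B3LYP-D3(BJ)/def2-SVP. On the other side stand the HOMO of partner B at -6.9 eV at B3LYP-D3(BJ)/def2-SVP and the LUMO of partner B at 0.3 eV at B3LYP-D3(BJ)/def2-SVP. The gap from the HOMO of partner B to the LUMO of partner A at B3LYP-D3(BJ)/def2-SVP, 5.2 eV, is smaller than the gap from the HOMO of partner A to the LUMO of partner B at B3LYP-D3(BJ)/def2-SVP, 6.7 eV.

What does it cost to reach the saddle point? I split the climb into its parts. The 18.3 kcal/mol of electronic energy to distort partner A, the 13.3 kcal/mol of electronic energy to distort partner B and the electronic interaction energy of -16.5 kcal/mol between them add up to the barrier of 15.1 kcal/mol in electronic energy above the separated molecules at B3LYP-D3(BJ)/def2-SVP in the gas phase.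

I check the medium as well. Going from the gas phase to a conductor-like polarizable continuum model of acetonitrile at B3LYP-D3(BJ)/def2-SVP, in electronic energy, raises the barrier, counted from the separated molecules, by 1.1 kcal/mol. A second model gives me a cross-check: going from the gas phase to the SMD (solvation model based on density) continuum model of acetonitrile at B3LYP-D3(BJ)/def2-SVP, in electronic energy, moves the barrier, counted from the separated molecules, by 0.4 kcal/mol, which counts as about the same.

Now the height itself, one method after another. On the geometries optimised at B3LYP-D3(BJ)/def2-SVP, the saddle point's and those of the minima on both sides, the barrier in electronic energy above the separated molecules in the gas phase comes to 15.1 kcal/mol at B3LYP-D3(BJ)/def2-SVP, 17.8 kcal/mol at B3LYP-D3(BJ)/def2-TZVP, 18.6 kcal/mol at M06-2X/6-31G(d), 19.8 kcal/mol at ωB97X-D/def2-SVP and 20.0 kcal/mol at ωB97M-V/def2-TZVP. The blind forecast of 17.5 kcal/mol for the barrier in electronic energy above the separated molecules at ωB97M-V/def2-TZVP//B3LYP-D3(BJ)/def2-SVP in the gas phase lies 2.5 kcal/mol under the calculated value.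

I take the new bonds one at a time. The optimised structure has a C9-C4 distance of 2.25 Å at the transition state. The forecast of 2.22 Å for C9-C4 is 0.03 Å shorter than the calculated value and counts as a hit.

The second new bond comes in with an N7-C6 distance of 2.31 Å. The forecast of 2.55 Å for N7-C6 is 0.24 Å longer than the calculated value.

For scale I set down a C9-C4 distance of 1.49 Å at the product end of the path and an N7-C6 distance of 1.43 Å.

Distances alone leave me short of a yardstick. The charges are IAO charges and the bond orders are of Wiberg's kind, in the IAO basis, at B3LYP-D3(BJ)/def2-SVP.

The new bonds carry a C9-C4 bond order of 0.30 at the transition state and an N7-C6 bond order of 0.25. The three remaining bonds of the step show a C9-N2 bond order of 1.27, a C4-C6 bond order of 2.48 and an N2-N7 bond order of 2.33.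

I convert that into progress. C9-C4 stands at 30% of its change in bond order, and N7-C6 stands at 23% of its change in bond order. On average the two forming bonds stand at 26% of their change in bond order. The calculation also assigns a synchronicity of 0.87 at the transition state. Along the path the bonds change in one stage.

The blind forecast that the transition state would be early holds: this is an early transition state.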